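Study notes on one step: `COC/[C:7](=[CH:1]/[C:3](C)=[N:5]/C)[CH3:8]>>COC[C:7](/[CH:1]=[C:3](/C)[NH:5]C)=[CH2:8]`.

The forecaster pictured H8 travelling round a closed loop of atoms from C8 to N5. It reasoned that the hydrogen would be shared between carbon and nitrogen at the saddle point, with no fragment ever free.

Read the drawing before going on. The chain runs C8, C7, C1, C3, N5. C8 is a methyl carbon on C7, and C7 also carries the methoxymethyl group. C7 is double-bonded to C1, C1 is joined by a single bond to C3, and C3 is double-bonded to N5. C3 bears a methyl group and N5 bears another. On the right-hand side the former H8 is bonded to N5 and C8 is a methylene end. So H8-N5 forms and H8-C8 breaks. C8-C7 rises to a double bond, and C1-C3 rises to a double bond. C7-C1 drops to a single bond, and C3-N5 drops to a single bond. The methoxymethyl group on C7 and the methyl groups on C3 and N5 appear unchanged on both sides of the arrow.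

The step drawn here, read from left to right, is a [1,5] sigmatropic shift of hydrogen from a methyl group, cis to the imine carbon and facing the lone pair of nitrogen, to the nitrogen of a 1-azadiene, giving a dienamine.

The forecaster reasoned that two costs should build the barrier. The hydrogen would have to be held between two ends kept apart by a rigid conjugated chain. The backbone pi system should be partly disrupted while the new bond is still incomplete. The forecaster expected the nitrogen end to help, since a nitrogen with a lone pair should accept a proton-like hydrogen better than carbon would. It argued that the product should be roughly as stable as the starting conjugated imine, so the step should come out close to thermoneutral. The forecaster concluded that the transition state should be central. The forecaster thought H8 would stand somewhat closer to N5 than to C8. It assumed this because a nitrogen-hydrogen bond should be intrinsically shorter. From all this the forecaster inferred a number for the barrier and one for each of the two bonds to H8.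

On to the calculation. The path has a single stage.

Geometry comes next, beginning at the carbon end. The optimised reactant has H8-C8 measuring 1.10 Å at the reactant end of the path. The saddle point then has H8-C8 measuring 1.39 Å at the transition state; the forecast of 1.40 Å for H8-C8 came out 0.01 Å too long, which counts as a hit. At the nitrogen end, the same structure shows H8-N5 measuring 1.32 Å: the forecast of 1.35 Å for H8-N5 came out 0.03 Å too long, which counts as a hit. The path ends with H8-N5 measuring 1.02 Å at the product end of the path.

Next, how far the bonds have come. Here by bond order is meant the Wiberg bond order in the IAO basis, by charge the IAO charge, at B3LYP-D3(BJ)/def2-SVP. The two bonds to H8 stand at a bond order of 0.44 for H8-N5 at the transition state and a bond order of 0.45 for H8-C8. Along the chain, the saddle point has a bond order of 1.30 for C8-C7 and a bond order of 1.29 for C1-C3. The other two chain bonds show a bond order of 1.48 for C7-C1 and a bond order of 1.52 for C3-N5. H8-N5 has covered 49% of the way to its product bond order, and H8-C8 has covered 53% of the way to its product bond order. The two forming and breaking bonds have made 51% of their change in bond order on average, with a synchronicity of 0.97 at the transition state. At the transition state, H8-C8 and H8-N5 are about equally far along. The blind forecast that the transition state would be central holds: the transition state is central.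

Now the energies. For these, the level is ωB97M-V/def2-TZVP//B3LYP-D3(BJ)/def2-SVP in the gas phase, the energies are given in enthalpy and a barrier is counted from the reactant at its lowest located minimum, unless something else is named. Between the two ends of the step the calculation has a reaction energy that comes to 2.0 kcal/mol between the reactant and the product, each at its lowest located minimum, in enthalpy at ωB97M-V/def2-TZVP//B3LYP-D3(BJ)/def2-SVP in the gas phase. A check on the surroundings comes next. Going from the gas phase to the SMD (solvation model based on density) continuum model of acetonitrile at B3LYP-D3(BJ)/def2-SVP, in electronic energy, moves the barrier, counted from the reactant at its lowest located minimum, by 0.7 kcal/mol: the two values count as about the same. Going from the gas phase to the SMD (solvation model based on density) continuum model of toluene at B3LYP-D3(BJ)/def2-SVP, in electronic energy, moves the barrier, counted from the reactant at its lowest located minimum, by 0.3 kcal/mol: the two values count as about the same.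

Last comes the climb itself. Keeping the structures of the saddle point and of the minima on both sides as B3LYP-D3(BJ)/def2-SVP gave them, the barrier in enthalpy above the reactant at its lowest located minimum in the gas phase is 19.2 kcal/mol at B3LYP-D3(BJ)/def2-SVP, 23.7 kcal/mol at B3LYP/6-31G(d), 17.3 kcal/mol at PBE0-D3(BJ)/def2-SVP, 22.7 kcal/mol at ωB97X-D/def2-TZVP and 23.7 kcal/mol at ωB97M-V/def2-TZVP. The blind forecast of 30.0 kcal/mol for the barrier in enthalpy above the reactant at its lowest located minimum at ωB97M-V/def2-TZVP//B3LYP-D3(BJ)/def2-SVP in the gas phase came out 6.3 kcal/mol too high.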